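Which groups sit on the reacting atoms of `C[C:3](C)=[CH:2][CH2:5][O:6][S@:7](=O)c1ccccc1>>C[C:3](C)([CH:2]=[CH2:5])[S@@:7](=O)(c1ccccc1)=[O:6]`?

The step drawn here, read from left to right, is a [2,3] rearrangement of an allyl sulfinate to an allyl sulfone.

What surrounds each reacting atom in the reactant? C3 carries two methyl groups and is joined by a double bond to C2, which bears one hydrogen. C5 is a methylene carbon between C2 and O6. O6 links this carbon chain to S7, and S7 also carries a phenyl ring and a doubly bonded oxygen.

Which bonds change? A new bond forms between C3 and S7. The C5-O6 bond breaks. C3-C2 drops to a single bond, C2-C5 rises to a double bond, and O6-S7 rises to a double bond.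

What is new in the product? C3 is now a quaternary carbon bound directly to S7. C2 and C5 make up a vinyl group on C3, with C5 as its methylene end. S7 now bears two doubly bonded oxygens.

Gas phase, electronic energies, barriers from the reactant at its lowest located minimum; the geometries come from B3LYP-D3(BJ)/def2-SVP.

Between B3LYP-D3(BJ)/def2-SVP and B3LYP-D3(BJ)/def2-TZVP this step's barrier moves by -6.1 kcal/mol: from 30.6 kcal/mol to 24.5 kcal/mol.

The 38 steps of its class computed alike show -7.2 kcal/mol in the median for that change, eight of ten between -7.8 kcal/mol and -6.3 kcal/mol: this step lies over the upper end of that span.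

Take the barrier at B3LYP-D3(BJ)/def2-SVP of a next step computed alike and add the median of its class; the barrier at B3LYP-D3(BJ)/def2-TZVP should lie within 0.9 kcal/mol of that: it held in eight of ten or more of these steps.

If nothing is added, this step's barrier at B3LYP-D3(BJ)/def2-SVP is 6.1 kcal/mol off the one at B3LYP-D3(BJ)/def2-TZVP; with the median added the sum reads 23.4 kcal/mol and misses by 1.1 kcal/mol: outside the allowance.

This step is not among the 38 steps counted.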